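The question is how high the barrier is, how long the two new bonds are at the transition state, and where that transition state lies along the path of the step `[N-:9]=[N+:1]=[O:4].Fc1cc(F)cc(C[C:7]#[CH:5])c1>>Fc1cc(F)cc(C[c:7]2[n:9][n:1][o:4][cH:5]2)c1`.

Seeing the structures, the forecaster judged the linear nitrogen-nitrogen-oxygen unit to be a poor dipole. As drawn, from left to right, this step is a 1,3-dipolar cycloaddition of nitrous oxide to an alkyne. Partner A is `[N-:9]=[N+:1]=[O:4]`, which bears N1, O4 and N9, and partner B is `[CH:5]#[C:7]Cc1cc(F)cc(F)c1`, which bears C5 and C7. In partner A the chain runs from N9 through N1 to O4, with the formal plus charge on N1 and the formal minus charge on N9. In partner B, C7 carries the methylene group of the difluorobenzyl unit and C5 carries the terminal hydrogen. Two bonds form, O4-C5 and N9-C7, and N1 stays between O4 and N9, so the drawn product has a ring of five atoms.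

The forecaster reasoned, probably mistakenly, that N9 would be the better nucleophilic end, which in nitrous oxide is usually taken to be the oxygen. It expected the oxygen end to be reluctant because the O4-N1 bond order would have to drop sharply. The forecaster concluded that N9-C7 should be clearly more advanced at the transition state than O4-C5. It expected the leading N9-C7 bond to be the shorter one and the trailing O4-C5 bond to be stretched out.

For the barrier, the forecaster reasoned that the dipole would have to bend strongly from linearity. The alkyne would have to lose its triple-bond character with no strong pairing of donor and acceptor to ease the cost. The forecaster expected the free-energy penalty for locking the two partners together to add to the electronic barrier. It expected an exergonic ring closure and concluded that the transition state should sit roughly midway along the path, neither clearly early nor clearly late.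

The answer starts with the frontier orbitals of the separate molecules. For partner A the calculation places the HOMO of partner A at -9.4 eV at B3LYP-D3(BJ)/def2-SVP and the LUMO of partner A at -0.5 eV at B3LYP-D3(BJ)/def2-SVP. Partner B has the HOMO of partner B at -7.0 eV at B3LYP-D3(BJ)/def2-SVP and the LUMO of partner B at -0.8 eV at B3LYP-D3(BJ)/def2-SVP. Across the two molecules, the gap from the HOMO of partner A to the LUMO of partner B at B3LYP-D3(BJ)/def2-SVP, 8.6 eV, is larger than the gap from the HOMO of partner B to the LUMO of partner A at B3LYP-D3(BJ)/def2-SVP, 6.5 eV.

How high is the barrier? The setting, unless another is named: free energy (harmonic, 1 atm), PBE0-D3(BJ)/def2-TZVP//B3LYP-D3(BJ)/def2-SVP, the gas phase, with a barrier measured from the complex of the two partners. The calculation arrives at a barrier that comes to 30.8 kcal/mol above the complex of the two partners, in free energy (harmonic, 1 atm) at PBE0-D3(BJ)/def2-TZVP//B3LYP-D3(BJ)/def2-SVP in the gas phase. The blind forecast of 33.0 kcal/mol for the barrier in free energy (harmonic, 1 atm) above the complex of the two partners at PBE0-D3(BJ)/def2-TZVP//B3LYP-D3(BJ)/def2-SVP in the gas phase turned out 2.2 kcal/mol too high. Over the whole step, the two minima are separated by a reaction energy of -39.0 kcal/mol between the minima at the two ends of the path, in free energy (harmonic, 1 atm) at PBE0-D3(BJ)/def2-TZVP//B3LYP-D3(BJ)/def2-SVP in the gas phase.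

What does the closing ring look like at the saddle point? At the oxygen end the optimised structure has O4-C5 at 2.12 Å at the transition state. The forecast of 2.35 Å for O4-C5 turned out 0.23 Å too long. The finished ring has O4-C5 at 1.33 Å at the product end of the path.

The nitrogen end is the second distance to read. There the computed geometry shows N9-C7 at 2.05 Å at the transition state. The forecast of 2.08 Å for N9-C7 turned out 0.03 Å too long, which counts as a hit. In the product ring this bond stands at N9-C7 at 1.38 Å at the product end of the path.

Distances alone leave open how much bonding exists at the saddle point, and bond orders and charges come next. The bond orders are of Wiberg's kind, in the IAO basis and the charges are IAO charges, at B3LYP-D3(BJ)/def2-SVP. The two new contacts appear as O4-C5 with a bond order of 0.30 at the transition state and N9-C7 with a bond order of 0.36. Within partner A the same structure has O4-N1 with a bond order of 1.43 and N1-N9 with a bond order of 2.13, and within partner B it has C5-C7 with a bond order of 2.48.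

As for the charges on the oxygen and on the terminal carbon, the calculation starts from -0.29 e on O4 at the reactant end of the path and -0.24 e on C5. The saddle point carries -0.27 e on O4 at the transition state and -0.16 e on C5.

Where, then, does the transition state lie along the path? Along the path the bonds change in one stage. O4-C5 has covered 25% of the way to its product bond order at the transition state, and N9-C7 has covered 30% of the way to its product bond order. The two forming bonds have made 27% of their change in bond order on average. The two new bonds show a synchronicity of 0.91 at the transition state. The blind forecast that the transition state would be central does not hold: this is an early transition state.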